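Start with what sits at the reacting atoms. In `FC(F)(F)[C:5]#[N+:4][S-:1]` the carbon C5 carries a trifluoromethyl group, and its other neighbour is N4, joined to it by a triple bond. N4 in turn holds the terminal sulfur S1. As drawn, N4 has a formal plus charge and S1 a formal minus charge. In `CC[C:9](C1CC1)=[O:7]`, a ketone, the carbonyl carbon C9 carries an ethyl group and a cyclopropyl group, and O7 is the carbonyl oxygen, double-bonded to C9 and bearing nothing else. The two carbon groups on C9 differ: one is an open chain of two carbons, the other a three-membered ring attached through one of its carbons. No reacting atom in either molecule has a hydrogen on it. The whole step as drawn: `FC(F)(F)[C:5]#[N+:4][S-:1].CC[C:9](C1CC1)=[O:7]>>CC[C@:9]1(C2CC2)[S:1][N:4]=[C:5](C(F)(F)F)[O:7]1`. As drawn, from left to right, this step is a 1,3-dipolar cycloaddition of a nitrile sulfide to a carbonyl group.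

The three-atom chain C5, N4, S1 takes up the two-atom unit C9, O7 through the ends of the chain. Two bonds form and none breaks. C5-O7 is a new bond, joining the carbon with the trifluoromethyl group to the carbonyl oxygen. S1-C9 is the other new bond, joining the terminal sulfur to the carbonyl carbon. C5-N4 drops to a double bond, and O7-C9 drops to a single bond. The trifluoromethyl, ethyl and cyclopropyl groups stay intact, and the cyclopropyl ring stays closed. What is new in `CC[C@@:9]1(C2CC2)[O:7][C:5](C(F)(F)F)=[N:4][S:1]1` is a neutral five-membered ring holding sulfur, nitrogen, oxygen and two carbons, with C9 now a stereocentre bearing ethyl, cyclopropyl, S1 and O7.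

Gas phase, electronic energies, barriers from the separated molecules; the geometries come from B3LYP-D3(BJ)/def2-SVP. At B3LYP/def2-SVP this step's barrier is 12.5 kcal/mol, at B3LYP-D3(BJ)/def2-SVP 3.7 kcal/mol: a move by -8.8 kcal/mol. For that change the class's median is -7.5 kcal/mol over 42 steps computed alike; eight of ten lie between -8.9 kcal/mol and -5.9 kcal/mol; this step lies inside that span. For a next step of this class computed alike: add the class's median to the barrier at B3LYP/def2-SVP and allow for 1.6 kcal/mol: in eight of ten or more of these steps the sum lay that near the barrier at B3LYP-D3(BJ)/def2-SVP. This step's own sum, 5.0 kcal/mol, misses its barrier at B3LYP-D3(BJ)/def2-SVP by 1.3 kcal/mol: within the allowance; with nothing added the two barriers lie 8.8 kcal/mol apart; this step is one of the 42 steps counted.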